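Which bonds have to be made and broken in `C[C:3]#[C:7]C.c1cncc([S:1][OH:2])c1>>C/[CH:3]=[C:7](\C)[S@@:1](c1cccnc1)=[O:2]`? C3-H2 forms, C7-S1 forms, and O2-H2 breaks: two new bonds and one lost.

The step drawn here, read from left to right, is a syn addition of a sulfenic acid to an alkyne over five centres, giving the vinyl sulfoxide.

What are the two molecules? The alkyne `C[C:3]#[C:7]C` has C3 and C7 joined by a triple bond. Each of these two carbons bears one methyl group, and neither bears a hydrogen. The sulfenic acid `[OH:2][S:1]c1cccnc1` has its hydroxyl group on sulfur: O2 is bonded to S1, and H2 sits on O2. The other neighbour of S1 is a carbon of a pyridine ring, a six-membered ring of five carbons and one nitrogen. One further ring carbon stands between the carbon that bears S1 and the ring nitrogen.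

What is new in the product? In the vinyl sulfoxide `C/[CH:3]=[C:7](\C)[S@:1](=[O:2])c1cccnc1`, C3 and C7 are joined by a double bond. C3 now bears the former H2 beside its methyl group, C7 bears S1 beside its methyl group, and O2 is drawn doubly bonded to S1.

Barriers from the separated molecules, in electronic energy, in the gas phase, on geometries optimised at B3LYP-D3(BJ)/def2-SVP.

This step's barrier reads 10.7 kcal/mol at B3LYP-D3(BJ)/def2-SVP and 11.7 kcal/mol at B3LYP-D3(BJ)/def2-TZVP, a move by +1.0 kcal/mol. The class's own record, 338 steps computed alike: a median move of +1.7 kcal/mol, eight of ten from +1.2 kcal/mol to +2.8 kcal/mol: this step lies under the lower end of that span. The B3LYP-D3(BJ)/def2-TZVP barrier of a next step computed alike is estimated from its B3LYP-D3(BJ)/def2-SVP barrier by adding the class's median, and 1.1 kcal/mol is the allowance: it held in eight of ten or more of these steps. This step's own barriers, 10.7 kcal/mol at B3LYP-D3(BJ)/def2-SVP and 11.7 kcal/mol at B3LYP-D3(BJ)/def2-TZVP, differ by 1.0 kcal/mol; the sum with the median is 12.4 kcal/mol, 0.7 kcal/mol the distance left: within the allowance; that allowance is the span's longer side from the median: a step can lie beyond the end nearer the median and within the allowance. The 338 steps counted include this step.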